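`CC(C)(C)Oc1ccc(-[c:3]2[n:2][s:9][c:4](=O)[o:5]2)s1`

In the reactant, C3 belongs to a five-membered heterocycle and carries a thiophene ring, while C4 of the same heterocycle carries a carbonyl oxygen outside the ring; the reaction as drawn is `CC(C)(C)Oc1ccc(-[c:3]2[n:2][s:9][c:4](=O)[o:5]2)s1>>CC(C)(C)Oc1ccc([C:3]#[N+:2][S-:9])s1.O=[C:4]=[O:5]`. The step drawn here, read from left to right, is a loss of carbon dioxide from a 1,3,4-oxathiazol-2-one to a nitrile sulfide. The thiophene ring is joined to C3 through one of the two carbons next to its sulfur, and the other such carbon bears a tert-butoxy group. Within the heterocycle, O5 bridges C3 and C4, and S9 is bonded to C4. The reactant carries no formal charges. Two bonds break, C3-O5 and S9-C4, and no bond forms between atoms that are unbonded on the reactant side. These two breaks open the heterocycle at two places and divide its five ring atoms between two molecules: C3, N2 and S9 go into one, C4 and O5 into the other. The first product is the nitrile sulfide, an open chain that starts at the thiophene ring and ends at S9. In it, C3-N2 is drawn as a triple bond, N2 bears a formal positive charge and S9 a formal negative charge. The second product is carbon dioxide, in which C4-O5 rises to a double bond. The carbonyl oxygen on C4 is the other oxygen of that molecule. A single level serves throughout, B3LYP-D3(BJ)/def2-SVP in the gas phase, for geometries and harmonic frequencies too; each reaction energy is the difference between the separate, relaxed molecules of the two sides: what the product side has, less what the reactant side has; the class is one in which one molecule becomes two; 298.15 K, every species an ideal gas at 1 atm. The correction of this step is -14.0 kcal/mol: its reaction energy is 13.5 kcal/mol in electronic energy and -0.5 kcal/mol in free energy. -12.7 kcal/mol is the entropy term by itself: splitting one molecule into two trades vibration for translation and rotation; the rest of the correction, -1.3 kcal/mol, is zero-point energy and thermal enthalpy. Across all classes, over 8,144 computed steps in which one molecule becomes two (none larger than 24 non-hydrogen atoms), around a median of -15.1 kcal/mol, four in five of the corrections lie from -17.1 kcal/mol to -13.3 kcal/mol; without a class to go by, the estimate is the electronic reaction energy less 15.1 kcal/mol, give or take 2.0 kcal/mol. That margin comes from the steps counted, most of which lose a small molecule, and does not hold for every class: many steps that split a molecule take off about 18 kcal/mol. In this class by itself 261 steps are counted: a median correction of -14.0 kcal/mol, with four in five from -14.4 kcal/mol to -13.8 kcal/mol; this step lies inside that range. The class's rule gives a further step's reaction energy in free energy as its electronic reaction energy less 14.0 kcal/mol, give or take 0.4 kcal/mol (how far that range reaches from its median); a margin here is on the correction alone, not on the reaction energy's own accuracy. On this step the coarser rule gives -1.6 kcal/mol against -0.5 kcal/mol computed: 1.1 kcal/mol apart, inside the coarser rule's margin of 2.0 kcal/mol. The class's rule on this step: 13.5 kcal/mol less 14.0 kcal/mol gives -0.5 kcal/mol, which is the computed value to the tenth; of the two the class's rule lands nearer. On the same geometries ωB97M-V/def2-TZVP gives this step an electronic reaction energy of +22.0 kcal/mol. In free energy that makes +8.0 kcal/mol, so the sign there depends on the level.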